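`C[N+:2](C)([O-:4])[CH2:6]/[CH:3]=[CH:7]/c1ccco1`

Two methyl groups, the oxide oxygen O4 and the methylene carbon C6 sit on the nitrogen N2 of the reactant in `C[N+:2](C)([O-:4])[CH2:6]/[CH:3]=[CH:7]/c1ccco1>>C[N:2](C)[O:4][C@@H:7](c1ccco1)[CH:3]=[CH2:6]`, and a furan ring sits on the alkene carbon C7, joined through the ring carbon next to the ring oxygen. The step drawn here, read from left to right, is a [2,3]-Meisenheimer rearrangement of an allylic amine oxide. The reactant `C[N+:2](C)([O-:4])[CH2:6]/[CH:3]=[CH:7]/c1ccco1` is a neutral molecule with two formal charges, positive on N2 and negative on O4. Its three-carbon allylic chain runs from C6 through C3 to C7, with the double bond drawn trans between C3 and C7, and each of these two alkene carbons bears one hydrogen. The bonds to the heteroatoms change at the two ends of this chain: C7-O4 forms, and C6-N2 breaks. Within the chain, C3-C6 rises to a double bond, and C7-C3 drops to a single bond. In the product `[CH2:6]=[CH:3][C@@H:7]([O:4][N:2](C)C)c1ccco1`, O4 links N2 to C7, and neither carries a formal charge. C7 is now a stereocentre, drawn with one configuration and bearing O4, the furan ring, C3 and one hydrogen, while C6 is a terminal methylene end. Geometries from B3LYP-D3(BJ)/def2-SVP; on them electronic energies in the gas phase, barriers from the reactant at its lowest located minimum. The barrier of this step: 9.8 kcal/mol at B3LYP-D3(BJ)/def2-SVP; 21.4 kcal/mol at ωB97M-V/def2-TZVP; the move, +11.6 kcal/mol. The moves of 91 steps computed alike in its class have the median +10.7 kcal/mol; eight of ten are found in the span from +8.9 kcal/mol to +11.9 kcal/mol: this step lies inside that span. Take what B3LYP-D3(BJ)/def2-SVP gives for the barrier of a next step computed alike, add the class's median, and the result estimates the ωB97M-V/def2-TZVP barrier within an allowance of 1.8 kcal/mol: among the steps counted the allowance covered eight of ten or more. With no median added, this step's two barriers, 9.8 kcal/mol and 21.4 kcal/mol, are 11.6 kcal/mol apart; the sum with the median, 20.5 kcal/mol, is 0.9 kcal/mol off, within the allowance. This step is itself among the 91 steps counted.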